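Read from the drawn reactant `Fc1ccc([C@H:2]([CH2:9][CH:8]=[CH2:4])[CH:7]=[CH2:1])cc1`, the carbon C2 carries three groups besides its hydrogen: the fluorine-bearing aryl ring, a vinyl group made of C7 and C1, and an allyl group made of C9, C8 and C4. C1 and C4 are the two terminal alkene carbons. In the product `Fc1ccc(/[CH:2]=[CH:7]\[CH2:1][CH2:4][CH:8]=[CH2:9])cc1` the aryl ring stands on an alkene carbon, and the chain ends in a new terminal alkene. To get from one structure to the other, C9-C2 breaks and C4-C1 forms. C2-C7 rises to a double bond and C8-C9 rises to a double bond. C7-C1 drops to a single bond, and C4-C8 drops to a single bond. At the transition state the reacting atoms make up a ring of six atoms, in the chair shape.

What would one expect from these structures alone? The forecaster reasoned that an aryl group on the carbon that gives up its bond should make that cleavage easier. It therefore expected the cleavage to change earlier on the path than the bond formation between the terminal carbons. The forecaster pictured no intermediate, and it expected the motions of both bonds to overlap in one smooth stage. The forecaster thought that conjugation of the aryl ring with the new double bond would pull the transition state toward the reactant side. It reasoned further that the geometry of the new alkene would offset this pull, so that a central transition state should result. For the barrier, the forecaster assumed the value of an unsubstituted chair rearrangement as its starting point. It expected the aryl group to take something off that value, and it expected the alkene geometry of the product to give a part of it back.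

Two conventions are needed for what comes next. For the energies, barriers are counted from the minimum at the reactant end of the path; unless something else is named they are given in electronic energy, in the gas phase, at B3LYP-D3(BJ)/def2-SVP. For the bonds, bond orders are Wiberg bond orders in the IAO basis.

The path is followed from the reactant end, and the quantities to look at are the two sigma bonds across the ring of reacting atoms. In the calculation, at 3% of the stretch of the path in which the bonds change the electronic energy at B3LYP-D3(BJ)/def2-SVP in the gas phase is 12.2 kcal/mol above the minimum at the reactant end of the path, with C4-C1 at 2.64 Å (bond order 0.05), C9-C2 at 1.61 Å (0.91). The same two bonds are then inspected again at the product end of the stretch, where at 97% of that stretch the energy is 9.2 kcal/mol, with C4-C1 at 1.61 Å (bond order 0.93), C9-C2 at 2.61 Å (0.05).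

Where does the top of the path lie between these two points? On its position, the blind forecast that the transition state would be central holds: judged by how far the bond changes have come, the transition state is central. The forecast that the path would run in one stage holds: along the path the bonds change in one stage. As to the sequence of the two sigma bonds, the forecast that C9-C2 would change before C4-C1 along the path stays open: the calculation does not settle it.

How high is the climb? The saddle point corresponds to a 31.5 kcal/mol barrier in electronic energy above the minimum at the reactant end of the path at B3LYP-D3(BJ)/def2-SVP in the gas phase. A single-point evaluation on the same geometries yields a 38.5 kcal/mol barrier in electronic energy above the minimum at the reactant end of the path at ωB97M-V/def2-TZVP//B3LYP-D3(BJ)/def2-SVP in the gas phase. Regarding the height at the level of the geometry, the blind forecast of 31.0 kcal/mol for the barrier in electronic energy above the minimum at the reactant end of the path at B3LYP-D3(BJ)/def2-SVP in the gas phase lies 0.5 kcal/mol under the calculated value and counts as a hit.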